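I start with `c1c(cc(c(c1)[CH2:4][N:3]([CH2:5]c1oc(nn1)N)[C:2]([CH2:1]Sc1ccccc1Cl)=[O:6])F)C#N`, case A. I enter at the nitrile. It sits on a benzene ring that also carries fluorine. From that ring the methylene C4 leads to N3. N3 also holds the methylene C5, which ends in an oxadiazole ring bearing an amino group. The last bond of N3 goes to C2, the carbonyl carbon with O6. Beyond C2 lies the methylene C1, then sulfur, then a chlorinated benzene ring. C2-N3 is the axis I care about.

Next comes `c1c2[nH]c(nc2c[c:11](c1)[C:10]([N:9]([CH2:7]CC)[CH2:12]CC)=[O:8])NC(OC)=O`, case B. Here I enter at the methyl carbamate. It hangs on the imidazole part of a fused benzimidazole. The benzene part holds C11, and C11 holds C10, the carbonyl carbon with O8. C10-N9 is the axis here. N9 carries propyl chains through C7 and C12.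

In each the step is a rotation about the bond from carbon to nitrogen of a tertiary amide. At both axes the nitrogen holds a carbonyl carbon and a pair of methylene carbons. One difference sits on the carbonyl side: C2 has the methylene C1 as its neighbour, while C10 has the ring carbon C11. Another sits on the nitrogen side, where C4 and C5 lead to different rings. The neural network potential OrbMol v2 gave both geometries and energies.

I follow case A first. Which group faces O6 at each end? C5 and C4 of case A trade places: C5 is on the side of O6 in the starting form, C4 in the final form. C2-N3 of case A moves from 1.37 Å through 1.44 Å at the top of the barrier to 1.37 Å. C2-C1 of case A turns as well on the way. The energies come next. Gas-phase electronic energy is meant, counted from the first minimum. I read a barrier of 20.1 kcal/mol for case A. Each barrier comes from one starting conformer only. The step of case A ends 1.3 kcal/mol above its start. The potential aims to copy ωB97M-V/def2-TZVPD.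

Now I follow case B through the same turn. C7 and C12 of case B trade places: C7 is on the side of O8 in the starting form, C12 in the final form. C7 and C12 of case B are alike in the drawing, so any gap between the ends comes from the shape of the rest. Where does each propyl chain go? The torsion O8-C10-N9-C7 of case B goes from about 0° in the starting form to -77° at the top of the barrier and to about 165° in the final form. The torsion O8-C10-N9-C12 of case B reads 58° at the top of the barrier, against about 165° in the starting form and about -5° in the final form. At the top of the barrier both groups on N9 of case B lean toward O8, one on each face of the carbonyl plane. Does N9 keep its shape at the top? The angle sum at N9 of case B reads about 345° at the top of the barrier, against 359° in the starting form and 359° in the final form. How does the axis respond? C10-N9 of case B goes from 1.36 Å in the starting form to 1.43 Å at the top of the barrier and to 1.36 Å in the final form. The neighbouring bonds get a look too. C10-O8 of case B moves from 1.22 Å through 1.21 Å at the top of the barrier to 1.22 Å. C10-C11 of case B is 1.50 Å in the starting form, 1.49 Å at the top of the barrier and 1.50 Å in the final form. The group joined through C10-C11 of case B turns as well. On the energy scale I get a climb of 14.5 kcal/mol to the saddle point for case B. End minus start of case B is 0.2 kcal/mol, too little to call one the lower.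

That completes the path of case B. A single transition state was computed for each molecule, and others may exist. Now I set the barriers side by side. The barrier of case A is 5.6 kcal/mol higher than that of case B. Then I go back to the drawings: a sulfur chain and an oxadiazole ring in case A, a fused ring system and propyl chains in case B. These are different molecules, so a gap in barrier need not come from the axis alone.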